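We begin at the board with what is drawn, `[C@H]1([N:5](C)C)CN(c2c(cc3c(c2)n(cc(C(=O)O)c3=O)C2CC2)F)[C@@H]1C.C[CH2:7][Br:4]>>N1(c2c(cc3c(c(C(O)=O)cn(c3c2)C2CC2)=O)F)C[C@H]([N+:5](C)(C)[CH2:7]C)[C@H]1C.[Br-:4]`: N5 carries two methyl groups and a ring carbon, and C7 carries a methyl group, two hydrogens and Br4. The substrate also holds a four-membered ring, with one nitrogen and three carbons, and elsewhere in the substrate stand a fluorine, a carboxylic acid group and a cyclopropyl group. On the right of the arrow, N5 bears four carbons and a formal positive charge, and Br4 stands alone as bromide. The new bond is N5-C7, and C7-Br4 breaks. The change drawn is an SN2 attack on an alkyl halide by a tertiary amine.

How high is the barrier of this step? In which kind of energy do we quote it, and from which zero do we count it? To fix our terms, counting starts at the separate molecules, with gas-phase electronic energy, except where stated. The origin of both geometries and energies is OrbMol v2, which is a neural network potential. In the calculation the saddle point carries a barrier of 24.7 kcal/mol in electronic energy above the separated molecules. One initial conformer lies behind the barrier.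

Now we change the kind of energy. The treatment of low modes after Grimme gives each vibration an entropy between that of a harmonic oscillator and that of a free rotor, closer to the rotor the softer the vibration, while zero-point energy and enthalpy stay harmonic. On the scale of free energy (Grimme's treatment of low modes, 1 atm and 298 K), the barrier counted from the separated molecules lies 14.1 kcal/mol above its value in electronic energy. The saddle point then carries a barrier of 38.8 kcal/mol in free energy above the separate molecules.

Now the zero. With two partners we have two candidates: the molecules apart, and the two held as one pair. How far apart do these two counts lie? The electronic barrier is 5.8 kcal/mol higher from the two partners' complex than from the isolated molecules. In this second count the saddle point carries a barrier of 30.5 kcal/mol in electronic energy above the complex of the two partners. The same question has its answer in free energy too, where we find a barrier of 32.0 kcal/mol in free energy above the complex of both partners. The potential was fitted to ωB97M-V/def2-TZVPD.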